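The bonds to be made and broken stand in `C=[C:7](O)[N:5](C)[C:8](=O)[OH:3]>>C[N:5]=[C:8]=O.C=[C:7](O)[OH:3]`: C7-O3 forms, N5-C7 breaks, C8-O3 breaks, and N5-C8 rises to a double bond. A class means here the same pattern of bonds that form, break or change their order, between the same elements; its members are steps of two public data sets, computed anew.

The reactant is a carbamic acid whose nitrogen, N5, bears three carbon substituents: a methyl group, the carbonyl carbon C8 and the alkene carbon C7. C8 carries a carbonyl oxygen, which has no label, and the hydroxyl oxygen O3 with its hydrogen. C7 carries a hydroxyl group of its own and is joined by a double bond to a methylene end. The molecule is neutral, with no formal charges as drawn, and it is an open chain with no ring. N5 stands between C7 and C8, and O3 lies two bonds from N5 and three bonds from C7 along that chain. In this step O3 passes from C8 to C7 and keeps its hydrogen, and no bond to hydrogen changes. The methyl group on N5, the methylene end on C7 and the carbonyl oxygen on C8 keep their bonds as drawn. At the saddle point the reacting atoms C7, N5, C8 and O3 form a ring of four atoms. One molecule gives two. The first product is methyl isocyanate, with its new double bond N5-C8 beside the carbonyl double bond at C8. The second product is an alkene whose carbon C7 now bears two hydroxyl groups, O3 being the new one.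

Geometries from B3LYP-D3(BJ)/def2-SVP; on them electronic energies in the gas phase, barriers from the minimum at the reactant end of the path. This step's barrier is 79.0 kcal/mol at B3LYP/def2-SVP and 79.3 kcal/mol at B3LYP-D3(BJ)/def2-SVP: it moves by +0.3 kcal/mol. Over 143 steps of the class, computed alike, that change has a median of -0.3 kcal/mol; its middle eight tenths run from -1.0 kcal/mol to +0.3 kcal/mol: this step lies at the upper edge of that span. A small median move, -0.3 kcal/mol: what counts on a next step of this class computed alike is the allowance, 0.7 kcal/mol around the barrier at B3LYP/def2-SVP with the median added: it held in eight of ten or more of these steps. This step's own sum, 78.7 kcal/mol, misses its barrier at B3LYP-D3(BJ)/def2-SVP by 0.6 kcal/mol: within the allowance; without the median added the miss is 0.3 kcal/mol; this step is one of the 143 steps counted.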